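Question: what happens in the step `C[Si](C)(C)C/[N:8]=[CH:9]/[CH:5]=[CH:7]\[O:1][C:6](C)=O>>C[Si](C)(C)C[N:8]([C:6](C)=O)/[CH:9]=[CH:5]\[CH:7]=[O:1]`, and how high is its barrier?

Answer: start from the groups on the reacting atoms. N8 is an imine nitrogen: it carries the trimethylsilylmethyl group and is double-bonded to C9. C9 bears one hydrogen and is joined by a single bond to C5. C5 and C7 each bear one hydrogen and share a carbon-carbon double bond, drawn with C9 and O1 on the same side of it. C7 holds O1 by a single bond, and O1 is the ester oxygen of an acetate: it is bonded to C6, the carbonyl carbon, which also carries a methyl group and a doubly bonded oxygen. A chain of five atoms therefore runs from O1 through C7 and C5 and C9 to N8, with the acetyl group on one end and the trimethylsilylmethyl group on the other.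

Now the product side. There C6 stands on N8, and N8 carries three carbon groups: the acetyl group, the trimethylsilylmethyl group and C9. O1 is now the oxygen of an aldehyde at C7. The carbon-carbon double bond lies between C9 and C5, drawn with N8 and C7 on the same side of it. The step is thus one transfer of the acetyl group between the two ends of the chain, with an imine and an ester on the left and an amide and an aldehyde on the right. The trimethylsilylmethyl group, the methyl group of the acetyl unit and the carbonyl oxygen on C6 keep their bonds as drawn.

Each number in a solvent rests on single points at the gas-phase geometries, in electronic energy at B3LYP-D3(BJ)/def2-SVP, and is set against the gas phase; the barrier is counted from the minimum at the reactant end of the path; up to 0.5 kcal/mol counts as about the same. For this transfer the calculation gives a barrier of 7.9 kcal/mol in the gas phase. Acetonitrile lowers the barrier by 1.9 kcal/mol in the conductor-like model and lowers it by 1.9 kcal/mol in SMD. Toluene lowers the barrier by 0.9 kcal/mol in the conductor-like model and lowers it by 0.9 kcal/mol in SMD. Acetonitrile leaves the barrier 1.0 kcal/mol below where toluene leaves it, both in the conductor-like model. Charges are IAO charges. The labelled atoms are the imine nitrogen N8, the chain carbons C9, C5 and C7, the ester oxygen O1 and the acetyl carbon C6: N8-C6 forms, O1-C6 breaks, C9-C5 and C7-O1 rise to double bonds, and N8-C9 and C5-C7 drop to single bonds. Signs aside, the labelled atoms bear about as much charge at the transition state as at the reactant end of the path. Take 100 steps computed alike whose labelled atoms bear about as much charge, signs aside, at the transition state: acetonitrile in the conductor-like model lowers the barrier in 46 of them, leaves it about the same in 36 and raises it in 18; this step is among the 46 with the lower barrier; in SMD acetonitrile lowers this step's barrier.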